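What changes between the two sides of this step, and at which atoms?

Let us read the drawing as it stands, `COC(=O)[C:7]1=[C:1](C2CCC2)[CH2:4][C:8](=O)[O:5][CH2:2]1>>COC(=O)[C:7]([C:1](C1CCC1)=[CH2:4])=[CH2:2].O=[C:8]=[O:5]`: on the left, C7 carries a methyl ester group, C1 carries a cyclobutyl group, and C8 carries a carbonyl oxygen. The step drawn here, read from left to right, is a retro-hetero-Diels-Alder loss of carbon dioxide from a 3,6-dihydro-2-pyranone to a diene.

The left side is one molecule, a six-membered cyclic ester in which C8 is the carbonyl carbon and O5 the ring oxygen. C7 and C1 are the two ends of its ring double bond, and C2 and C4 are its two methylene carbons, each carrying hydrogens alone. The right side has two molecules, an open-chain diene and carbon dioxide.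

Two bonds break, both in the ring: C4-C8, between a methylene carbon and the carbonyl carbon, and C2-O5, between the other methylene carbon and the ring oxygen. C8, O5 and the carbonyl oxygen make up the carbon dioxide, where O5-C8 rises to a double bond. The remaining four ring atoms make up the chain of the diene, C2, C7, C1 and C4 in that sequence. C7-C2 rises to a double bond, C4-C1 rises to a double bond, and C1-C7 drops to a single bond. C7 and C1 are the inner carbons of the diene, each with its group, and C2 and C4 are its methylene ends.

Everything here is at B3LYP-D3(BJ)/def2-SVP in the gas phase, the geometries and harmonic frequencies too; in this class one molecule becomes two; a reaction energy here is the product side's energy less the reactant side's, taken between the separate, relaxed molecules of the two sides. The correction of this step is -4.1 kcal/mol: its reaction energy is 7.2 kcal/mol in electronic energy and 3.1 kcal/mol with zero-point energy. Zero-point energy is what vibrations hold even at absolute zero; where one molecule splits, some of its vibrations turn into translation and rotation of the two parts, which takes from the product side's zero-point energy. Over all 8,144 computed steps in which one molecule becomes two, whatever their class, none larger than 24 non-hydrogen atoms, the middle one of the corrections is -3.8 kcal/mol; four in five stay between -5.0 kcal/mol and -2.4 kcal/mol; so a step of no known class is estimated by its electronic reaction energy less 3.8 kcal/mol, with 1.4 kcal/mol as the margin. Among 492 counted steps of this class the median correction is -3.6 kcal/mol; -3.9 kcal/mol to -3.3 kcal/mol holds four in five; this step's own correction lies under that range. To estimate the reaction energy with zero-point energy of a further step of this class, take 3.6 kcal/mol off its electronic reaction energy and allow 0.3 kcal/mol, that range's farthest reach from its median; the two margins come from how far the corrections scatter; the error of the level itself is in neither. The coarser rule, worked on this step, gives 3.4 kcal/mol where the calculation has 3.1 kcal/mol: 0.3 kcal/mol apart, inside the coarser rule's margin of 1.4 kcal/mol. The class's rule, worked likewise: 7.2 kcal/mol less 3.6 kcal/mol gives 3.6 kcal/mol, 0.5 kcal/mol from the computed 3.1 kcal/mol, outside the class's margin of 0.3 kcal/mol; the nearer estimate is the coarser one.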